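Start with what the drawing shows. The step as drawn is `COC[C:5](=[O:7])[SiH3:6]>>COC[C:5][O:7][SiH3:6]`. On the left, C5 is a carbonyl carbon: it holds O7 by a double bond, carries the silyl group through Si6, and has as its third neighbour a methylene carbon bearing a methoxy group. O7 has no other neighbour, and Si6 has three hydrogens besides C5. On the right, Si6 is bonded to O7, and C5 has two bonds in all, one to O7 and one to the methylene carbon. As drawn, from left to right, this step is a 1,2-shift of silicon from carbon to oxygen in an acylsilane.

One bond forms and one breaks: Si6-O7 forms, and Si6-C5 breaks. In the same step C5-O7 drops to a single bond. The methylene and the methoxy group keep their connections.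

For a chemist weighing up this step, the questions are plain. How high is the barrier? Does that figure change with the kind of energy quoted? From which starting point is it counted? And where does the step end up?

The ground rules come before any figure: what follows is electronic energy at ωB97M-V/def2-TZVP on geometries from B3LYP-D3(BJ)/def2-SVP in the gas phase wherever nothing else is named, with each barrier counted from the reactant at its lowest located minimum. Bare electronic energy is the place to begin, and here the step faces a barrier of 32.2 kcal/mol in electronic energy above the reactant at its lowest located minimum at ωB97M-V/def2-TZVP//B3LYP-D3(BJ)/def2-SVP in the gas phase.

Zero-point energy is the next thing to put in, and the calculation then reports a barrier of 31.5 kcal/mol in electronic energy with zero-point energy above the reactant at its lowest located minimum at ωB97M-V/def2-TZVP//B3LYP-D3(BJ)/def2-SVP in the gas phase. Going from electronic energy to electronic energy with zero-point energy at B3LYP-D3(BJ)/def2-SVP in the gas phase moves the barrier, counted from the reactant at its lowest located minimum, by 0.7 kcal/mol, which counts as about the same. Enthalpy comes next, with a barrier of 31.1 kcal/mol in enthalpy above the reactant at its lowest located minimum at ωB97M-V/def2-TZVP//B3LYP-D3(BJ)/def2-SVP in the gas phase. Going from electronic energy to enthalpy at B3LYP-D3(BJ)/def2-SVP in the gas phase lowers the barrier, counted from the reactant at its lowest located minimum, by 1.1 kcal/mol.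

The figure a chemist reads as the cost of getting a molecule over is the gap between the starting material and the top of the pass, with heat and motion counted in. The harmonic treatment yields a barrier of 31.9 kcal/mol in free energy (harmonic, 1 atm) above the reactant at its lowest located minimum at ωB97M-V/def2-TZVP//B3LYP-D3(BJ)/def2-SVP in the gas phase. Going from electronic energy to free energy (harmonic, 1 atm) at B3LYP-D3(BJ)/def2-SVP in the gas phase moves the barrier, counted from the reactant at its lowest located minimum, by 0.3 kcal/mol, which counts as about the same. Handling the low modes by Grimme's treatment yields a barrier of 31.9 kcal/mol in free energy (low modes after Grimme, 1 atm) above the reactant at its lowest located minimum at ωB97M-V/def2-TZVP//B3LYP-D3(BJ)/def2-SVP in the gas phase. Turning to the other standard state, the harmonic figure is a barrier of 31.9 kcal/mol in free energy (harmonic, 1 M) above the reactant at its lowest located minimum at ωB97M-V/def2-TZVP//B3LYP-D3(BJ)/def2-SVP in the gas phase. With the low modes after Grimme, that standard state has a barrier of 31.9 kcal/mol in free energy (low modes after Grimme, 1 M) above the reactant at its lowest located minimum at ωB97M-V/def2-TZVP//B3LYP-D3(BJ)/def2-SVP in the gas phase.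

Now the starting point. Every figure so far is counted from the reactant at its lowest located minimum. The minimum at the reactant end of the path is a starting point of its own, and from there the calculation has a barrier of 31.6 kcal/mol in electronic energy above the minimum at the reactant end of the path at ωB97M-V/def2-TZVP//B3LYP-D3(BJ)/def2-SVP in the gas phase.

Last comes where the step leads. The step has a reaction energy in electronic energy between the minima at the two ends of the path at ωB97M-V/def2-TZVP//B3LYP-D3(BJ)/def2-SVP in the gas phase that comes to 28.4 kcal/mol. The step also has a reaction energy in electronic energy between the minima at the two ends of the path at B3LYP-D3(BJ)/def2-SVP in the gas phase that comes to 35.6 kcal/mol.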